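On seeing the two structures, the forecaster pictured a single pericyclic event in which a hydrogen is handed over while a heavy-atom bond closes. The drawn structures fix the bookkeeping. Partner A is `[CH2:8]=[CH:3][NH2:1]`, which bears N1, C3, C8 and H1, and partner B is `[CH2:4]=[N:2]OC`, which bears N2 and C4. The whole step reads `CO[N:2]=[CH2:4].[NH2:1][CH:3]=[CH2:8]>>[H]/[N:1]=[CH:3]/[CH2:8][N:2](OC)[CH3:4]`. H1 leaves N1 as N1-H1 breaks. C4-H1 forms, and N2-C8 forms as well. N1-C3 rises to a double bond, C3-C8 drops to a single bond, and C4-N2 drops to a single bond. The reacting atoms form a ring of six atoms at the saddle point.

The forecaster reasoned that the amino nitrogen would push electron density toward the terminal carbon of the vinyl group, which should make that carbon a good nucleophilic end. It reasoned that a hydrogen on nitrogen should move more easily than a hydrogen on carbon because the bond that releases it is more polarised. The methoxy group was thought to be a weak activator of the carbon-nitrogen double bond. The forecaster argued that the hydrogen would have to migrate in a bent arrangement while the heavy-atom bond forms, so a real cost was expected. It concluded that the barrier should lie somewhat below that of all-carbon relatives. For the geometry, the forecaster expected the hydrogen to sit roughly midway between its old and its new partner, and it expected the old bond to be stretched less than the new one is still open. From that balance the forecaster inferred that the transition state would be central.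

The geometry comes before the energies. For the departing hydrogen the optimised saddle point has an N1-H1 distance of 1.39 Å at the transition state, against an N1-H1 distance of 1.02 Å at the reactant end of the path. The blind forecast of 1.25 Å for N1-H1 at the transition state is 0.14 Å shorter than the calculated value and counts as a hit. On the receiving side the same structure shows a C4-H1 distance of 1.29 Å, to be set beside a C4-H1 distance of 1.11 Å at the product end of the path. As to this length, the blind forecast of 1.45 Å for C4-H1 at the transition state is 0.16 Å longer than the calculated value. The guess that the old bond would be stretched less than the new one is still open does not hold: these distances show the reverse. The heavy-atom contact is found with an N2-C8 distance of 2.21 Å. The vibration that carries the system over the saddle point has a single imaginary frequency of 1212i cm-1; within it, N1-H1 makes up 53% of the stretching of the three forming and breaking bonds in the imaginary mode and C4-H1 makes up 46% of the stretching of the three forming and breaking bonds in the imaginary mode.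

How far have the bonds come at this point? For what follows, charges are IAO charges and bond orders are Wiberg bond orders in the IAO basis, at B3LYP-D3(BJ)/def2-SVP. In these terms, N1-H1 stands at 57% of its change in bond order at the transition state, C4-H1 stands at 57% of its change in bond order, and N2-C8 stands at 41% of its change in bond order. Over all of them, the three forming and breaking bonds have made 51% of their change in bond order on average. The blind forecast that the transition state would be central holds: the saddle point is central.

The remaining question is how high the saddle point lies. By convention, the level is ωB97M-V/def2-TZVP//B3LYP-D3(BJ)/def2-SVP in the gas phase and the energies are given in electronic energy, unless something else is named; a barrier is counted from the separated molecules. At the level of the geometry, the 49.7 kcal/mol of electronic energy to distort partner A, the 15.4 kcal/mol of electronic energy to distort partner B and the electronic interaction energy of -29.3 kcal/mol between them add up to the barrier of 35.8 kcal/mol in electronic energy above the separated molecules at B3LYP-D3(BJ)/def2-SVP in the gas phase. The refined energy yields a 46.2 kcal/mol barrier in electronic energy above the separated molecules at ωB97M-V/def2-TZVP//B3LYP-D3(BJ)/def2-SVP in the gas phase. Against this number, the blind forecast of 27.0 kcal/mol for the barrier in electronic energy above the separated molecules at ωB97M-V/def2-TZVP//B3LYP-D3(BJ)/def2-SVP in the gas phase lies 19.2 kcal/mol under the calculated value.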